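Question: for the step `C1[O:9][C@H:8]2C[C@@H:7]12>>C1[O+:9]=[C-:8]C[CH2:7]1`, how high is the barrier, how long are the two changing bonds to hydrogen at the saddle point, and where does the saddle point stand between the two sides?

The forecaster could see the drawn structures, the bonds that change, the level and the medium, and no number of the calculation. The reactant `C1[O:9][C@H:8]2C[C@@H:7]12` is drawn as a three-membered ring and a four-membered ring that share one edge. That edge is C7-C8, and C8 bears H8 and is bonded to O9. In the product `[C-:8]1=[O+:9]C[CH2:7]C1` there is one five-membered ring, with a formal negative charge on C8 and a formal positive charge on O9. Between the two drawings C7-C8 breaks, C8-H8 breaks and C7-H8 forms. The three reacting atoms H8, C7 and C8 make up the ring at the transition state.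

The forecaster reasoned that opening the two fused small rings would release energy. It thought that this gain would be outweighed by the cost of turning a saturated carbon into a divalent one. The forecaster argued that two bonds would be given up for a single new one. In the forecaster's view the neighbouring oxygen would ease that cost by donating a lone pair to the divalent carbon, but the product was expected to lie well above the reactant. The forecaster concluded that the transition state should therefore be late. It expected the forming bond from H8 to C7 to be fairly short there, and the breaking bond from H8 to C8 should be stretched well beyond its normal length. The forecaster assumed that the back reaction would need a barrier of its own, so the forward barrier should exceed the energy difference between the two sides by that amount.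

The data set of Grambow, Pattanaik and Green gives the saddle point and the energies at ωB97X-D3/def2-TZVP: electronic energies in the gas phase, each side as the set optimised it. Ours, at B3LYP-D3(BJ)/def2-SVP on the set's geometries, are the bond orders (Wiberg, IAO basis), the IAO charges and any energy named at that level. The set checked that the motion of the imaginary mode fits the bonds that change, and it reports no path followed down from the saddle point.

The geometry comes before the energies. For comparison, the optimised structures have C8-H8 at 1.08 Å in the reactant and C7-H8 at 1.09 Å in the product. The forming bond at the saddle point appears as C7-H8 at 1.32 Å at the transition state. On this distance: the forecast of 1.25 Å for C7-H8 was 0.07 Å too short, which counts as a hit. The breaking bond to hydrogen is found as C8-H8 at 1.36 Å. The forecast of 1.45 Å for C8-H8 was 0.09 Å too long, which counts as a hit. The shared edge of the two rings stands as C7-C8 at 1.50 Å in the reactant, against C7-C8 at 1.82 Å at the transition state.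

Now the energies. The calculation gives a 6.0 kcal/mol reaction energy. For the way back it has a reverse barrier above the product that comes to 53.0 kcal/mol. The forward direction has a barrier above the reactant that comes to 59.0 kcal/mol. As to its height, the blind forecast of 62.0 kcal/mol for the barrier was 3.0 kcal/mol too high.

There remains the place of the saddle point between the two sides, which the bond orders describe. On how far each bond has come: C7-H8 has made 46% of its change in bond order at the transition state, C8-H8 has made 51% of its change in bond order, and C7-C8 has made 45% of its change in bond order. On average the three forming and breaking bonds stand at 47% of their change in bond order. The three shares yield a synchronicity of 0.96 at the transition state. On the look of the transition state, the blind forecast that the transition state would be late does not hold: the saddle point is central.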